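`C/[N:9]=[CH:4]/[C:2](Br)=[CH:7]\[O:8][SiH:3](C)C`

N9-Si3 has to be made and O8-Si3 has to be broken in `C/[N:9]=[CH:4]/[C:2](Br)=[CH:7]\[O:8][SiH:3](C)C>>C[N:9](/[CH:4]=[C:2](/Br)[CH:7]=[O:8])[SiH:3](C)C`. The step drawn here, read from left to right, is a 1,5-shift of a silyl group from oxygen to nitrogen.

What is the molecule on the left? It is a silyl enol ether and an imine in one open chain. O8 is the ether oxygen on C7, N9 is the imine nitrogen on C4, and C2 links C4 to C7. Si3 is bonded to O8, and N9 has no bond to silicon.

What is the molecule on the right? It is an aldehyde and an enamine in one open chain. C7 is the carbonyl carbon with O8 as its oxygen, and N9 is the enamine nitrogen on C4. Si3 is bonded to N9, and O8 has no bond to silicon.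

Which drawn bonds of the chain change their order? C7-O8 rises to a double bond, and C4-C2 rises to a double bond. N9-C4 drops to a single bond, and C2-C7 drops to a single bond.

What sits at these atoms? Si3 bears one hydrogen and two methyl groups. N9 bears a methyl group on either side of the arrow. C2 bears a bromine atom, and C4 and C7 bear one hydrogen each.

The geometries come from B3LYP-D3(BJ)/def2-SVP and stay the same at both levels; the energies are electronic, in the gas phase; a reaction energy is the difference between the reactant and the product, each at its lowest located minimum. At B3LYP-D3(BJ)/def2-SVP this step's reaction energy is -1.1 kcal/mol; at B3LYP-D3(BJ)/def2-TZVP it is 0.4 kcal/mol: the reaction energy shifts by +1.5 kcal/mol; the two levels give the reaction energy opposite signs. In this class, with 38 steps counted, shifts run from +1.1 kcal/mol to +2.2 kcal/mol in eight cases of ten, with a median of +1.5 kcal/mol; this step is among those counted and lies inside that span. As to a further step of the class, add 1.5 kcal/mol to the value at B3LYP-D3(BJ)/def2-SVP, and the result estimates that step's reaction energy at B3LYP-D3(BJ)/def2-TZVP, give or take 0.7 kcal/mol, as far as that span reaches from the median; what the margin covers is the shift's spread among the counted steps, not the error of either level. Worked on this step, -1.1 kcal/mol plus 1.5 kcal/mol makes 0.4 kcal/mol: the value at B3LYP-D3(BJ)/def2-TZVP, to the tenth; taken over unchanged, the value at B3LYP-D3(BJ)/def2-SVP would lie 1.5 kcal/mol from the one at B3LYP-D3(BJ)/def2-TZVP.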